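What could the forecaster see, and what was hidden from it? It saw the two drawn structures, the list of bonds that change, and the kind of number that was wanted. It saw no energy, no distance and no bond order.

The reactant is `C=[C:8]1O[C:7](C)=[C:2](O)[C:9]1=[O:4]`, a ring of five atoms made of one oxygen and four carbons. C8 carries an exocyclic methylene group, C7 a methyl group, C2 a hydroxyl group, and C9 is the ring carbonyl carbon with O4 on it. The product is `C=[C:8]1O[C@:7]1(C)[C:2](O)=[C:9]=[O:4]`. What has to happen between the two? C7-C8 forms and C9-C8 breaks. The ring oxygen is joined to both C7 and C8, so a ring of three atoms closes. C2 and C9 are left outside that ring. C2-C7 drops to a single bond and C2-C9 rises to a double bond. The reacting atoms C7, C2, C9 and C8 make up a ring of four atoms at the transition state.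

What did the forecaster make of this? The forecaster reasoned that the forward direction should cost a great deal of energy. It reasoned that the reactant would hold a conjugated arrangement around its ring, and that the product would trade this for a small ring and a high-energy cumulated carbonyl unit. From that the forecaster concluded that the transition state would lie late on the path. The forecaster expected C8 to sit in a bridged position between C7 and C9 with both partial bonds long. It expected the forming bond to be the shorter of the two at that point. The forecaster argued that a strong ring bond would have to be given up while the migrating carbon passed through an arrangement of poor overlap. On the hydroxyl and methyl groups, the forecaster thought that their help would be small. The barrier should therefore, in the forecaster's view, stand above what pericyclic steps usually cost.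

What has to be known first? The geometry of the saddle point. The path starts with a C9-C8 distance of 1.51 Å at the reactant end of the path and finishes with a C7-C8 distance of 1.44 Å at the product end of the path. Between them, the calculation places C7-C8 at 1.67 Å and C9-C8 at 1.97 Å at the transition state. As to the course of the path, the path has a single stage.

How far have the bonds changed at that point? A distance alone does not say, and a convention is needed: charges are IAO charges and bond orders are Wiberg bond orders in the IAO basis, at B3LYP-D3(BJ)/def2-SVP. The calculation gives a bond order of 0.58 for C7-C8 at the transition state and a bond order of 0.40 for C9-C8. Around them, the skeleton shows a bond order of 1.34 for C2-C9, a bond order of 1.17 for C2-C7 and a bond order of 1.89 for C9-O4. Expressed as progress, on average the two forming and breaking bonds stand at 60% of their change in bond order. The calculation also gives a synchronicity of 1.00 at the transition state.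

Does charge build up on the carbon that becomes quaternary? The calculation finds C7 with a charge of 0.16 e at the reactant end of the path, and then C7 with a charge of 0.25 e at the transition state.

How high is the saddle point? Here a convention on energies is due: what follows is electronic energy at ωB97M-V/def2-TZVP on geometries from B3LYP-D3(BJ)/def2-SVP in the gas phase wherever nothing else is named, with each barrier counted from the minimum at the reactant end of the path. The calculation gives a barrier of 81.8 kcal/mol in electronic energy above the minimum at the reactant end of the path at ωB97M-V/def2-TZVP//B3LYP-D3(BJ)/def2-SVP in the gas phase. Does the number hang on the functional chosen? For this question, the same saddle point gives a barrier in electronic energy above the minimum at the reactant end of the path in the gas phase of 83.0 kcal/mol at B3LYP-D3(BJ)/def2-SVP, 81.2 kcal/mol at M06-2X/def2-TZVP and 81.8 kcal/mol at ωB97M-V/def2-TZVP. And where does the product end lie? The calculation gives a reaction energy of 45.3 kcal/mol in electronic energy between the minima at the two ends of the path at ωB97M-V/def2-TZVP//B3LYP-D3(BJ)/def2-SVP in the gas phase.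

Now the guesses, one at a time. On the new bond: the blind forecast of 2.02 Å for C7-C8 at the transition state came out 0.35 Å too long. On the bond that is given up: the forecast of 2.15 Å for C9-C8 came out 0.18 Å too long. On the place of the saddle point along the path: the blind forecast that the transition state would be late does not hold: this is a central transition state. On the height: the blind forecast of 58.0 kcal/mol for the barrier in electronic energy above the minimum at the reactant end of the path at ωB97M-V/def2-TZVP//B3LYP-D3(BJ)/def2-SVP in the gas phase came out 23.8 kcal/mol too low.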